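Which bonds are gone and which are new on the product side of the step `C[C:5]1=[C:6](c2ccccc2Cl)[C@H:1]2CC[C@@H:4]1[C:2]2=[O:8]>>C[C:5]1=[CH:4]CC[CH:1]=[C:6]1c1ccccc1Cl.[C-:2]#[O+:8]`, and what stands at its reacting atoms? The reacting atoms C1 and C4 are bridgehead carbons, each bearing one hydrogen and one methylene neighbour, and the two methylene carbons are bonded to each other. Next to C1 lies C6, which carries an ortho-chlorophenyl group, and next to C4 lies C5, which carries a methyl group. Between C1 and C4 stands the carbonyl carbon C2, with O8 as its oxygen. The left side is the single molecule `CC1=C(c2ccccc2Cl)[C@H]2CC[C@@H]1C2=O`, and the right side holds two molecules, the diene `CC1=CCCC=C1c1ccccc1Cl` and carbon monoxide `[C-]#[O+]`. As drawn, from left to right, this step is a cheletropic loss of carbon monoxide from a cyclic ketone to a diene.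

The reactant is a bicyclic ketone, and C1 and C4 are both drawn as stereocentres. Its three bridges are C2 alone, the pair C6 and C5, and the two methylene carbons. Two bonds break, C1-C2 and C4-C2, and C2 leaves with O8 as a separate molecule. No bond appears between atoms that were unconnected on the left side. C1-C6 rises to a double bond, and C5-C4 rises to a double bond. C6-C5 drops to a single bond, and it links the two double bonds of the diene. The diene is a six-membered carbon ring. C2-O8 is double in the ketone and drawn triple in carbon monoxide, with a formal negative charge on C2 and a formal positive charge on O8.

The geometries come from B3LYP-D3(BJ)/def2-SVP and stay the same at both levels; the energies are electronic, in the gas phase; a reaction energy is the difference between the separate, relaxed molecules of the two sides. This step's reaction energy reads 7.4 kcal/mol at M06-2X/def2-TZVP and 9.7 kcal/mol at ωB97M-V/def2-TZVP; the shift is +2.3 kcal/mol. For this class (454 counted steps), the median shift is +1.8 kcal/mol and eight of ten fall between +1.0 kcal/mol and +2.6 kcal/mol; this step is among those counted and lies inside that span. Given a further step of the class, add 1.8 kcal/mol to its reaction energy at M06-2X/def2-TZVP to estimate the one at ωB97M-V/def2-TZVP, give or take 0.8 kcal/mol, as far as that span reaches from the median; that margin is on the change of level alone. On this step: 7.4 kcal/mol plus 1.8 kcal/mol gives 9.2 kcal/mol; the value computed at ωB97M-V/def2-TZVP is 9.7 kcal/mol; 0.5 kcal/mol apart, inside the margin.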